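`C[C:2]#[N+:7][O-:4].COC(=O)[C:8](Cl)=[CH2:5]`

The ring of reacting atoms at the saddle point has five members, C2, N7, O4, C5 and C8, and they belong to this reaction: `C[C:2]#[N+:7][O-:4].COC(=O)[C:8](Cl)=[CH2:5]>>COC(=O)[C@:8]1(Cl)[C:2](C)=[N:7][O:4][CH2:5]1`. The step drawn here, read from left to right, is a 1,3-dipolar cycloaddition of a nitrile oxide to an alkene.

What does the first molecule bring? The nitrile oxide `C[C:2]#[N+:7][O-:4]` is a chain of three reacting atoms. C2 stands at one end, with a triple bond to N7 and a methyl group. N7 stands in the middle and carries a formal positive charge. O4 stands at the other end, joined to N7 by a single bond, and carries a formal negative charge.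

What does the second molecule bring? The alkene `[CH2:5]=[C:8](Cl)C(=O)OC` has a double bond between C8 and C5. C5 is a methylene end with two hydrogens. C8 bears a chlorine atom and a methyl ester group, and it has no hydrogen.

Which atoms join the two molecules? Two bonds form, one at each end of the chain. C2-C8 forms between the carbon end of the nitrile oxide and the chlorine-bearing carbon of the alkene. O4-C5 forms between the oxygen end and the methylene end. N7 takes no new bond.

What becomes of the multiple bonds? C2-N7, a triple bond in the nitrile oxide, is drawn as a double bond in the product. C8-C5 drops to a single bond.

What is new in the product? The molecule `COC(=O)[C@@:8]1(Cl)[CH2:5][O:4][N:7]=[C:2]1C` is a single five-membered ring. C8 now bears four different groups: the chlorine atom, the ester group, and ring bonds to C2 and C5. It is drawn with one defined configuration. N7 and O4 carry no formal charge.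

Counted from the separated molecules; in this class two molecules meet at the saddle point; all at B3LYP-D3(BJ)/def2-SVP, geometries and harmonic frequencies too, as ideal gases at 298.15 K and 1 atm each. The Gibbs free energy of activation is the electronic barrier plus the changes in zero-point energy and thermal enthalpy, plus the entropy term, which is minus the temperature times the change in entropy. 7.5 kcal/mol in electronic energy, 20.6 kcal/mol in free energy: a correction of +13.1 kcal/mol. The entropy term alone comes to +12.8 kcal/mol: at the saddle point two molecules move as one unit, and free motion has turned into vibration. 1,460 reactions of the class are counted: their median correction is +13.2 kcal/mol, and four of five run from +11.6 kcal/mol to +14.5 kcal/mol; here it lies inside that range. Adding 13.2 kcal/mol to the electronic barrier of each of these reactions gave the one in free energy to within 1.6 kcal/mol in at least four cases in five: the margin to keep. 7.5 kcal/mol plus 13.2 kcal/mol makes 20.7 kcal/mol; computed: 20.6 kcal/mol; the gap, 0.1 kcal/mol, lies inside the margin.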